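`[Au+:5]<-1(<-[C:1](#[C:4]1C)c1cc(cc(C(C2=NN([C@@H](C2)C(OCC)=O)CC)=[O:2])c1[NH2:7])Cl)<-[P:6](C1CCCCC1)(C1CCCCC1)C1CCCCC1`

The organic partner is an aniline held by gold Au5 through the alkyne C1-C4. Its ring carries the amine N7 with the hydrogen H7, and the ring carbon beside N7 bears C1, while C4 ends in a methyl group. The other ring carbon beside N7 bears a ketone with the oxygen O2, and that ketone links to a five-membered ring with adjacent nitrogens, one carrying an ethyl group, and with an ethyl ester on a ring carbon. A chlorine sits para to N7. The step reads `[Au+:5]<-1(<-[C:1](#[C:4]1C)c1cc(cc(C(C2=NN([C@@H](C2)C(OCC)=O)CC)=[O:2])c1[NH2:7])Cl)<-[P:6](C1CCCCC1)(C1CCCCC1)C1CCCCC1>>[Au:5]([C:1]1=[C:4](C)[NH2+:7]c2c1cc(cc2C(=[O:2])C1=NN(CC)[C@H](C(=O)OCC)C1)Cl)<-[P:6](C1CCCCC1)(C1CCCCC1)C1CCCCC1`. What happens here is the attack of an ortho heteroatom on an aryl alkyne bound to gold. An arrow in the drawing shows a ligand atom that lends electrons to the metal, and neighbouring carbons with arrows are held side-on as one unit. Gold thus holds the alkyne and P6. The ligands on Au5 at the start include tricyclohexylphosphine. The earlier and later steps of the cycle were not calculated. As the drawing has it, C4-N7 forms while Au5-C4 breaks. The end structure has a new five-membered ring fused to the benzene ring, with N7 carrying H7 and the positive charge, C4 carrying the methyl group, and C1 carrying Au5 with its phosphine. The neural network potential OrbMol v2 gave both energies and geometries. The complex carries a single positive charge in all, with no counterion.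

The forecaster was given the structures, the type of step, the method and a remark on the start, but no number. The forecaster judged N7 a poor nucleophile, its lone pair shared with a ring bearing an ortho acyl group and a chlorine, and its hydrogen H7 held by O2. The phosphine, bulky and strongly donating, seemed to give a stable side-on complex and to favour a clean shift to a single gold-carbon bond at C1. With the aniline ring able to stabilise positive charge at C1, the forecaster placed the gold in the starting complex toward C4 or about midway, and had the metal slide toward C1 as N7 attacked C4 from the face opposite the gold. The forecaster reasoned that the slippage, the bending of the alkyne in a five-membered endo closure and the lost nitrogen conjugation together gave a middling barrier, with the methyl on C4 hindering a little yet helping to carry charge. For the product, the forecaster weighed a strong vinyl gold bond and a new carbon-nitrogen bond against charge localised on a tetrahedral ammonium nitrogen, and counted on a much stronger hydrogen bond from the ammonium to O2 in the gas phase to offset that cost, leaving the step mildly downhill. From the poor nucleophile, the forecaster expected a somewhat late saddle, with the contact between Au5 and C4 already well stretched as gold settled onto C1.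

The computed picture is this. OrbMol v2 imitates ωB97M-V/def2-TZVPD, and a small network taught at that level on like steps corrected the electronic energies. The electronic energies hold no zero-point energy. Values are gas-phase electronic energy, measured from the first minimum. The computation gives a barrier that comes to 12.4 kcal/mol. A single starting conformer stands behind the barrier. The guess of 18.0 kcal/mol for the barrier lay 5.6 kcal/mol too high. Counted from the start, the final form is 13.3 kcal/mol lower. On end minus start the forecaster named -4.0 kcal/mol, which is 9.3 kcal/mol too high. It also gives 25.7 kcal/mol for the reverse step.

How far has N7 come at the transition state? At the top of the barrier C4-N7 is 2.30 Å, in the final form 1.50 Å. The guess for C4-N7 in the transition structure, 1.98 Å, came out 0.32 Å too short. And the contact being given up? In the starting form Au5-C4 is 2.29 Å, at the top of the barrier 2.75 Å, in the final form 3.08 Å. For Au5-C4 in the transition structure the guess was 2.80 Å, 0.05 Å too long. What of the carbon that keeps the gold? Au5-C1 is 2.28 Å in the starting form, 2.12 Å at the top of the barrier and 2.07 Å in the final form. The alkyne and its angle at gold follow. In the starting form C1-C4 is 1.23 Å, at the top of the barrier 1.26 Å, in the final form 1.34 Å. The angle Au5-C1-C4 passes from 75° through 106° at the top of the barrier to 128°. At the top of the barrier the angle P6-Au5-C1 is 173°, in the final form 179°. What became of the ketone's hold on H7? At the top of the barrier the contact H7···O2 reads 2.0 Å; it is 1.9 Å in the starting form and 2.3 Å in the final form. Judged by this distance, the forecaster's guess of a much stronger hydrogen bond in the product did not hold.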